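The forecaster could see the structures of the substrate and the pyridone and the list of bonds that change. It could see no number of the calculation, neither an energy nor a length.

The reaction as drawn is `O=C([C@@H](N1C(c2c(C1=O)cccc2)=O)[C@@]([NH+:1]1CCCC1)(OCC(F)(F)F)[O-:3])N[C@@H]1C(=O)NC(CC1)=O.c1[c:9](=[O:5])[nH:7]ccc1>>c1ccc2C(=O)N(C(=O)c2c1)[C@@H]([C@@](OCC(F)(F)F)([OH:3])[N:1]1CCCC1)C(N[C@H]1CCC(NC1=O)=O)=O.[OH:5][c:9]1cccc[n:7]1`.

The drawing shows a proton relay by way of 2-pyridone that turns a zwitterionic tetrahedral adduct into the neutral form.

What do the drawn structures show? In the substrate, one carbon carries the oxygen O3, with a negative formal charge, and the ring nitrogen N1, with a positive formal charge and the hydrogen H1. That carbon also bears a trifluoroethoxy group. The pyridone carries H7 on its ring nitrogen N7, and its oxygen O5 is doubly bonded to C9. Two bonds break, N1-H1 and N7-H7, and two form, O3-H7 and H1-O5.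

How high should the barrier be? The forecaster reasoned that the charge-separated adduct would be a very high-energy form in the gas phase. It argued that only one carbon would hold the two charged centres apart, so neutralising them should release a large amount of energy. The forecaster judged that the ammonium proton would be strongly acidic toward O5. It expected two short, strong contacts in the reactant, with both proton donors stretched. The forecaster thought that the partners would need little reorganisation. A very low barrier was expected from this reasoning.

Where should the two protons stand at the transition state? The forecaster reasoned that O3 would be the stronger driving partner, so H7 should have moved furthest. It expected N7-H7 to be stretched accordingly. H1 should remain mostly on N1, but a strong contact should bring it close to O5.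

What does the calculation say about the height? Geometries and energies were obtained with OrbMol v2, a neural network potential. Barriers start from the minimum on the reactant side, as gas-phase electronic energy; at the start of the path the molecules lie together as a single complex. Computed for this step is a barrier of 6.1 kcal/mol. The blind guess of 3.0 kcal/mol for the barrier ended up 3.1 kcal/mol too low. The start is one located arrangement of the partners, in one conformer, which need not be the lowest.

What about the energy of the step as a whole? The step comes with a reaction energy of 1.0 kcal/mol between the two end minima, the products lying together as one complex. At this level and between these minima, the guess of a large release of energy did not hold.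

Now the proton H7. The pyridone nitrogen holds it with N7-H7 of length 1.04 Å at the reactant end. Set beside this picture is N7-H7 at 1.38 Å at the saddle point. The guess of 1.25 Å for N7-H7 lay 0.13 Å too short.

What lies on the other side of this proton? The computation yields O3-H7 of length 1.13 Å in the transition structure, and for the neutral adduct it has an O3-H7 separation of 1.00 Å at the path's product end. GFN2-xTB gave the Wiberg bond orders. The optimised structure of the saddle point has an N7-H7 bond order of 0.33 at the saddle point and an O3-H7 bond order of 0.53.

Next comes the proton H1, which the drawn substrate bonds to N1. Here the calculation shows N1-H1 at 1.05 Å at the reactant end of the path, set beside N1-H1 at 1.14 Å in the transition state. N1-H1 at the transition state, 1.14 Å, is shorter than N7-H7, 1.38 Å.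

How do the bonds around H1 compare in bond order? The computed values are an N1-H1 bond order of 0.62 at the saddle point and an H1-O5 bond order of 0.27.

In the drawn product, O5-C9 turns into a single bond. The pyridone part of the saddle point has an O5-C9 bond order of 1.33 at the saddle.

One distance remains. Between H1 and O5 the optimised structure has H1-O5 at 1.39 Å in the transition structure. The guess of 1.40 Å for H1-O5 ended up 0.01 Å too long. The potential aims to copy ωB97M-V in def2-TZVPD. The energy of the saddle point was lowered by three tenths of a kcal/mol, to match DFT on similar steps. Electronic energies hold no zero-point energy, and a hydrogen moves in this step.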